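The question is how high the barrier stands for the step `C[Se@@:2](=[O:8])[CH2:5][CH2:3]c1ccoc1>>C[Se:2][OH:8].c1cc([CH:3]=[CH2:5])co1`, and what its transition state looks like.

The forecaster pictured a single cyclic transition state on seeing these structures. As drawn, from left to right, this step is a selenoxide syn elimination.

The drawing can be read atom by atom. Se2 carries a methyl group, O8 and the carbon C5. C5 is joined to C3, and C3 carries H3 and the furan ring. On the way to the right-hand side H3-O8 forms, H3-C3 breaks, C5-Se2 breaks, Se2-O8 drops to a single bond and C3-C5 rises to a double bond. One molecule goes in and two come out: `[CH2:5]=[CH:3]c1ccoc1`, the vinyl furan, and `C[Se:2][OH:8]`, which keeps Se2, O8 and H3.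

For the height of the barrier the forecaster reasoned from the bonds at selenium. It argued that the polarized selenium-oxygen bond and the weak selenium-carbon bond would keep the barrier down. The furyl ring on C3 was thought to conjugate with the forming double bond. The forecaster reasoned that an electron-rich furan should also support partial cation-like character at C3 as H3 departs, a premise that is probably mistaken, since H3 leaves as a proton and should make C3 carbanion-like instead. The forecaster concluded that the barrier should sit slightly below that of a simple alkyl selenoxide.

For the geometry the forecaster assumed that H3 would be shared between C3 and O8 at the saddle point. It judged that H3-C3 would be stretched and that H3-O8 would be forming at a comparable distance. The forecaster concluded that the transition state would be central.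

Now to the calculation. What follows is electronic energy at ωB97M-V/def2-TZVP on geometries from B3LYP-D3(BJ)/def2-SVP in the gas phase wherever nothing else is named, with each barrier counted from the minimum at the reactant end of the path. The overall balance of the step comes out as a -5.2 kcal/mol reaction energy in electronic energy between the minima at the two ends of the path at ωB97M-V/def2-TZVP//B3LYP-D3(BJ)/def2-SVP in the gas phase. For the climb itself, keeping the structures of the saddle point and of the minima on both sides as B3LYP-D3(BJ)/def2-SVP gave them, the barrier in electronic energy above the minimum at the reactant end of the path in the gas phase is 19.3 kcal/mol at B3LYP-D3(BJ)/def2-SVP, 25.2 kcal/mol at M06-2X/def2-TZVP, 20.2 kcal/mol at PBE0-D3(BJ)/def2-SVP, 23.9 kcal/mol at ωB97X-D/def2-SVP and 25.9 kcal/mol at ωB97M-V/def2-TZVP. The blind forecast of 18.0 kcal/mol for the barrier in electronic energy above the minimum at the reactant end of the path at ωB97M-V/def2-TZVP//B3LYP-D3(BJ)/def2-SVP in the gas phase was 7.9 kcal/mol too low.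

Next come the bonds at the reacting centre, beginning with the one that gives up the hydrogen. The path carries it from H3-C3 measuring 1.10 Å at the reactant end of the path to H3-C3 measuring 1.32 Å at the transition state. The forecast of 1.35 Å for H3-C3 was 0.03 Å too long, which counts as a hit. On the oxygen side the optimised saddle point has H3-O8 measuring 1.30 Å, to be set beside H3-O8 measuring 0.97 Å at the product end of the path. The blind forecast of 1.30 Å for H3-O8 at the transition state was exactly right, which counts as a hit. The bond to selenium runs from C5-Se2 measuring 2.01 Å at the reactant end of the path to C5-Se2 measuring 2.40 Å at the transition state.

Charges and bond orders fill in the rest of the structure. Bond orders are Wiberg bond orders in the IAO basis and charges are IAO charges, at B3LYP-D3(BJ)/def2-SVP. For the oxygen the calculation pairs a charge of -0.89 e on O8 at the reactant end of the path with a charge of -0.71 e on O8 at the transition state. Selenium pairs a charge of 1.08 e on Se2 at the reactant end of the path with a charge of 0.75 e on Se2 at the transition state. The migrating hydrogen has a charge of 0.16 e on H3 at the reactant end of the path beside a charge of 0.23 e on H3 at the transition state, and the methylene carbon has a charge of -0.39 e on C5 at the reactant end of the path beside a charge of -0.28 e on C5 at the transition state.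

The saddle point itself shows H3-O8 with a bond order of 0.40, H3-C3 with a bond order of 0.48 and C5-Se2 with a bond order of 0.51. The carbon-carbon bond of the vinyl group appears there as C3-C5 with a bond order of 1.29. Along the path the bonds change in one stage, and along the path H3-C3 and C5-Se2 change together.

How far has each bond come? H3-O8 stands at 46% of its change in bond order at the transition state, and H3-C3 stands at 48% of its change in bond order. C5-Se2 stands at 39% of its change in bond order. On average the three forming and breaking bonds stand at 44% of their change in bond order. The blind forecast that the transition state would be central holds: this is a central transition state.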